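The forecaster had the drawn structures, the bonds that change, the level and the medium in view. It had no number of the calculation: no energy, no length, no bond order. The reaction as drawn is `C1CO[B:5]([CH3:6])O1.Fc1cc(F)cc([C:3](=[O:8])[OH:2])c1>>[CH4:6].Fc1cc(F)cc([C:3]([O:8][B:5]2OCCO2)=[O:2])c1`. As drawn, from left to right, this step is a protonolysis of a carbon-boron bond by a carboxylic acid through a six-membered ring. Partner A is `[CH3:6][B:5]1OCCO1`, which bears B5 and C6, and partner B is `[O:8]=[C:3]([OH:2])c1cc(F)cc(F)c1`, which bears O2, C3, O8 and H2. In partner A, boron carries the methyl carbon C6 and belongs to a five-membered ring of boron, two oxygen atoms and two carbon atoms. In partner B, the carbon C3 bears the hydroxyl oxygen O2, the carbonyl oxygen O8 and an aromatic ring with two fluorine atoms. Two bonds form, B5-O8 and C6-H2, and two break, B5-C6 and H2-O2. Across the arrow, O2-C3 rises to a double bond and C3-O8 drops to a single bond. At the transition state the reacting atoms B5, C6, H2, O2, C3 and O8 form a ring of six atoms.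

The forecaster reasoned that the acid would act at both ends at once. Its proton would go to the carbon leaving boron, and its carbonyl oxygen would bind to boron. The forecaster mistakenly judged the methyl group to be the worst possible group for this step, though secondary and tertiary alkyl groups are generally cleaved more slowly. It reasoned that the carbon gaining the proton would have no stabilisation for the partial negative charge. The ring oxygen atoms were expected to donate lone pairs into boron, and that donation should leave the carbonyl oxygen binding only weakly in the approach. The forecaster thought that the two fluorine atoms would make the proton easier to transfer. It concluded that the main cost of the barrier would still be cleaving the strong boron-carbon bond. The forecaster reasoned that an exothermic step should avoid a late transition state. It argued that the hard proton transfer to methyl would push the position toward the middle. It expected a central transition state, with B5-C6 stretched past its resting length and B5-O8 still long.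

The optimised transition state has a single imaginary frequency of 1249i cm-1. H2-O2 makes up 51% of the stretching of the four forming and breaking bonds in the imaginary mode, and C6-H2 makes up 47% of the stretching of the four forming and breaking bonds in the imaginary mode. B5-C6 makes up 2% of the stretching of the four forming and breaking bonds in the imaginary mode, and B5-O8 makes up 0% of the stretching of the four forming and breaking bonds in the imaginary mode.

What do the lengths of the ring look like? The calculation has B5-C6 measuring 1.56 Å at the reactant end of the path and B5-C6 measuring 1.83 Å at the transition state. The forecast of 2.00 Å for B5-C6 is 0.17 Å longer than the calculated value. At the other bond to boron, the computed path has B5-O8 measuring 1.38 Å at the product end of the path and B5-O8 measuring 1.54 Å at the transition state. The forecast of 1.70 Å for B5-O8 is 0.16 Å longer than the calculated value. On the oxygen side of H2 the computed structures have H2-O2 measuring 0.99 Å at the reactant end of the path and H2-O2 measuring 1.27 Å at the transition state. On the carbon side they have C6-H2 measuring 1.36 Å and C6-H2 measuring 1.10 Å at the product end of the path.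

The bond orders are of Wiberg's kind, in the IAO basis and the charges are IAO charges, at B3LYP-D3(BJ)/def2-SVP. How far has each bond come? The transition state has B5-O8 with a bond order of 0.71 at the transition state and B5-C6 with a bond order of 0.58. The two bonds to H2 appear there as C6-H2 with a bond order of 0.37 and H2-O2 with a bond order of 0.38. Within the acid, the same structure has O2-C3 with a bond order of 1.46 and C3-O8 with a bond order of 1.31. For the oxygen that binds boron, the path has O8 with a charge of -0.49 e at the reactant end of the path and O8 with a charge of -0.35 e at the transition state. B5-O8 stands at 70% of its change in bond order, and H2-O2 stands at 48% of its change in bond order. B5-C6 stands at 42% of its change in bond order, and C6-H2 stands at 38% of its change in bond order. The four forming and breaking bonds have made 50% of their change in bond order on average. The blind forecast that the transition state would be central holds: the transition state is central. Along the path the bonds change in one stage, and along the path H2-O2 and C6-H2 change together.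

Energies come next, and one convention serves for them: unless something else is named, barriers are counted from the complex of the two partners and given in enthalpy, in the gas phase, at ωB97M-V/def2-TZVP//B3LYP-D3(BJ)/def2-SVP. What does it cost to bring the two partners into this geometry? The electronic distortion energy of partner A at B3LYP-D3(BJ)/def2-SVP in the gas phase, 51.4 kcal/mol, is larger than that of partner B, 35.5 kcal/mol. Set against these costs stands an electronic interaction energy of -64.9 kcal/mol between the two distorted partners at the transition state at B3LYP-D3(BJ)/def2-SVP in the gas phase. On the orbital side, the gap from the HOMO of partner B to the LUMO of partner A at B3LYP-D3(BJ)/def2-SVP, 8.6 eV, is larger than the gap from the HOMO of partner A to the LUMO of partner B at B3LYP-D3(BJ)/def2-SVP, 5.6 eV. Across the whole step the path has a reaction energy that comes to -11.3 kcal/mol in enthalpy between the minima at the two ends of the path at ωB97M-V/def2-TZVP//B3LYP-D3(BJ)/def2-SVP in the gas phase. How high is the climb from the complex? Keeping the structures of the saddle point and of the minima on both sides as B3LYP-D3(BJ)/def2-SVP gave them, the barrier in enthalpy above the complex of the two partners in the gas phase is 32.7 kcal/mol at B3LYP-D3(BJ)/def2-SVP, 35.0 kcal/mol at B3LYP-D3(BJ)/def2-TZVP, 32.0 kcal/mol at M06-2X/def2-TZVP, 34.7 kcal/mol at ωB97X-D/def2-TZVP and 32.6 kcal/mol at ωB97M-V/def2-TZVP. The blind forecast of 37.0 kcal/mol for the barrier in enthalpy above the complex of the two partners at ωB97M-V/def2-TZVP//B3LYP-D3(BJ)/def2-SVP in the gas phase lies 4.4 kcal/mol over the calculated value.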